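Reading the drawing of `[H]/N=C([N:7]=C)/[C:4](C)=[CH:8]\O>>[H]/N=C1\[N+:7](=C)[C@@H:8](O)[C-:4]1C`, C8 carries a hydroxyl group and one hydrogen, C4 carries a methyl group, and N7 is double-bonded to a methylene end. What changes in this step is this: a carbon-nitrogen bond forms and a carbon-carbon double bond becomes a single bond; the class of this step holds steps that start from one molecule, taken from a public data set and computed anew, that share one pattern of such changes with it. The sorting looks at the changing bonds and at which of them share an atom, at nothing beyond in the molecule; the members hold up to 10 non-hydrogen atoms.

The reactant is one neutral open-chain molecule, with no ring and no formal charges. At its centre stands one unlabelled carbon with three neighbours: an imine nitrogen that bears a hydrogen and is double-bonded to that carbon, N7 on a single bond, and C4 on a single bond. C4 and C8 share a double bond, and with the hydroxyl group on C8 that arm is an enol. The other arm is the N7 imine, running out to its methylene end. Along the stretch C8, C4, central carbon, N7, the two labelled ends are the atoms that meet. C8-N7 forms. C4-C8 drops to a single bond. What is new in the product is a four-membered ring. N7 now bears a formal positive charge, and C4 now bears a formal negative charge beside its methyl group. C8 is now a stereocentre with four single bonds.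

Electronic energies in the gas phase, barriers from the minimum at the reactant end of the path; both levels on geometries from B3LYP-D3(BJ)/def2-SVP. This step's barrier reads 55.6 kcal/mol at B3LYP-D3(BJ)/def2-SVP and 56.0 kcal/mol at ωB97M-V/def2-TZVP, a move by +0.4 kcal/mol. Over 96 steps of the class, computed alike, that change has a median of -0.5 kcal/mol; its middle eight tenths run from -3.4 kcal/mol to +2.8 kcal/mol: this step lies inside that span. The class's median move is small, -0.5 kcal/mol, so it is the allowance that counts; take the barrier at B3LYP-D3(BJ)/def2-SVP of a next step computed alike and add the median of its class; the barrier at ωB97M-V/def2-TZVP should lie within 3.3 kcal/mol of that: in the class itself that held for eight of ten or more of the steps. This step's own barriers, 55.6 kcal/mol at B3LYP-D3(BJ)/def2-SVP and 56.0 kcal/mol at ωB97M-V/def2-TZVP, differ by 0.4 kcal/mol; adding the median gives 55.1 kcal/mol and leaves 0.9 kcal/mol: within the allowance; on this step the median added makes the miss larger, not smaller. This step is itself among the 96 steps counted.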